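Notes to self on `N#Cc1ccc([C@H:2]([CH:6]=[CH2:3])[O:9][C:5]#[N:8])cc1>>N#Cc1ccc(/[CH:2]=[CH:6]/[CH2:3][N:8]=[C:5]=[O:9])cc1`. On seeing the structures, the forecaster thought of a sigmatropic shift of an allyl cyanate to an allyl isocyanate. What the drawing itself says: O9 sits on C2, the carbon that also carries the aryl ring with its para cyano group, and C2 is joined through C6 to the terminal methylene carbon C3. O9-C2 breaks. N8-C3 forms. The atoms C2, C6, C3, N8, C5 and O9 make a ring of six atoms at the saddle point. In the drawn product `N#Cc1ccc(/[CH:2]=[CH:6]/[CH2:3][N:8]=[C:5]=[O:9])cc1` the double bond stands between C2 and C6, next to the arene, and the nitrogen end of the isocyanate group is attached to C3; C3-C6 has gone from double to single, C5-N8 from triple to double, and C5-O9 from single to double.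

For the barrier, the forecaster reasoned that the isocyanate should be much more stable than the cyanate, so that the step should run strongly toward product and should be easy to start. The forecaster argued that the aryl group on C2 would spread out any positive character that appears there as the carbon-oxygen bond loosens. It thought that the para cyano group would take some of that help away, but that the net effect of the ring would still be to ease the climb. The forecaster also expected an unhindered approach of N8 to the unsubstituted C3.

For the geometry, the forecaster pictured both partial bonds as long. The breaking bond was expected to be stretched with help from the benzylic position, and the forming bond was expected to be the longer of the two. On position, the forecaster reasoned that the pull toward product would push the saddle point to the reactant side, while the aryl help would allow much cleavage at C2. It concluded that the two effects would cancel, and it guessed a central transition state.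

Now the calculation, geometry to begin with. The breaking bond starts from an O9-C2 distance of 1.47 Å at the reactant end of the path, and the optimised saddle point has an O9-C2 distance of 1.98 Å at the transition state. The forecast of 1.95 Å for O9-C2 came out 0.03 Å too short, which counts as a hit. The nitrogen end comes next: the same structure shows an N8-C3 distance of 2.66 Å, against an N8-C3 distance of 1.44 Å at the product end of the path. For this contact, the blind forecast of 2.15 Å for N8-C3 at the transition state came out 0.51 Å too short. The saddle point carries a single imaginary frequency of 210i cm-1.

Then the energy; convention for these notes: energies are given in free energy (harmonic, 1 M) at ωB97M-V/def2-TZVP//B3LYP-D3(BJ)/def2-SVP in the gas phase, unless something else is named, and a barrier is counted from the minimum at the reactant end of the path. The climb comes out as a 16.3 kcal/mol barrier in free energy (harmonic, 1 M) above the minimum at the reactant end of the path at ωB97M-V/def2-TZVP//B3LYP-D3(BJ)/def2-SVP in the gas phase. On that height, the blind forecast of 20.0 kcal/mol for the barrier in free energy (harmonic, 1 M) above the minimum at the reactant end of the path at ωB97M-V/def2-TZVP//B3LYP-D3(BJ)/def2-SVP in the gas phase came out 3.7 kcal/mol too high. The whole step has a -28.0 kcal/mol reaction energy in free energy (harmonic, 1 M) between the minima at the two ends of the path at ωB97M-V/def2-TZVP//B3LYP-D3(BJ)/def2-SVP in the gas phase.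

How far have the bonds come at the top? A word on definitions: the bond orders are of Wiberg's kind, in the IAO basis and the charges are IAO charges, at B3LYP-D3(BJ)/def2-SVP. In those terms O9-C2 has made 56% of its change in bond order at the transition state, and N8-C3 has made 11% of its change in bond order. On average the two forming and breaking bonds stand at 33% of their change in bond order. As to where the saddle point lies, the blind forecast that the transition state would be central does not hold: the transition state is early.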